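`C=C(C)[C@@H]1CC[C@H](C)[C@H](CCC(C)=O)[C:4](=[O:1])C1.[FeH2:3]<-1<-2(<-[C-]#[O+])<-[P:8](CC[NH:6]2CC[P]1(C(C)C)C(C)C)(C(C)C)C(C)C`

We begin at the metal, where the hydrides H3a and H3b both sit on Fe3, alongside P8 and N6, and N6 carries its own hydrogen, H6. Here is the step on our board: `C=C(C)[C@@H]1CC[C@H](C)[C@H](CCC(C)=O)[C:4](=[O:1])C1.[FeH2:3]<-1<-2(<-[C-]#[O+])<-[P:8](CC[NH:6]2CC[P]1(C(C)C)C(C)C)(C(C)C)C(C)C>>C=C(C)[C@@H]1CC[C@H](C)[C@H](CCC(C)=O)[C@@H:4]([O-:1])C1.[FeH+:3]<-1<-2(<-[P:8](CC[NH:6]1CC[P]2(C(C)C)C(C)C)(C(C)C)C(C)C)<-[C-]#[O+]`. In the starting complex Fe3 carries carbon monoxide and an amine pincer with two diisopropylphosphino arms. The two molecules make up one complex at the start. Structures and energies are those of OrbMol v2 (a neural network potential). The partner is a cycloheptanone whose ring carries an isopropenyl group, a methyl group and a side chain ending in a methyl ketone, and we watch the ring carbonyl, C4 with O1. In kind, the step is a hydride transfer from iron to a carbonyl carbon, which gives an ion pair. As drawn, C4-H3a forms while Fe3-H3a breaks. This is one step of the cycle, from a complex treated as already formed. The drawing leaves us with questions. Which spin state do we assign? How far has H3a travelled at the top? Does H3a leave Fe3 entirely at the finish, and what does H6 do? What does the step cost? We take them in turn. All three points were treated as singlets. No bond lengths are given for the start and the end, as too few were checked. C4-H3a is 1.63 Å at the top, and Fe3-H3a stands at 1.68 Å at the top. At the top O1···H6 comes to 1.80 Å, and at the top N6-H6 comes to 1.03 Å. For the carbonyl and the hydride that stays, we write down the next pair: O1-C4 is 1.25 Å at the top, and at the top Fe3-H3b comes to 1.53 Å. Fe3-P8 is 2.20 Å at the top, and at the top Fe3-N6 is 2.07 Å. At the finish, the drawing puts O1 on C4 as an alkoxide, with a positive charge on Fe3 and H3b still in place. It is not drawn, but at the end H3a is still held by Fe3 as well. H6 stays on N6, and at the end it holds O1 in an ion pair, and its own move was not followed. Now we turn to the energies. OrbMol v2 aims to copy ωB97M-V/def2-TZVPD; a small network taught at that level on like steps corrected its electronic energies. We keep one caveat on the board: zero-point energy is not part of the electronic energies, and a hydrogen moves in this step. Barriers count from the starting form, as gas-phase electronic energy. We read off a barrier that comes to 9.2 kcal/mol. The barrier is counted from one conformer and arrangement of the partners, and a lower one is not ruled out. The end lies 4.6 kcal/mol above the start, and that leaves 4.6 kcal/mol for the reverse step.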